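What could the forecaster see, and what not? It had the two drawn structures, the list of bonds that change, and the method and medium of the calculation. It had no energy, no distance and no bond order.

What do the structures show? The reactant is `C[C:2]12N([C:3]1=[CH2:9])[CH:6]2[OH:4]`, and the product is `C[C:2]1=[C:3]([CH3:9])N1[CH:6]=[O:4]`. In the reactant C2, C6 and the nitrogen make one three-membered ring, and C2, C3 and the same nitrogen make another. C6 carries the hydroxyl group O4-H4, C3 carries the exocyclic methylene carbon C9, and C2 carries a methyl group. In the product only the ring of C2, C3 and nitrogen remains, and C6 hangs on the nitrogen as a formyl group.

Which bonds must change? C9-H4 forms. O4-H4 breaks, and C2-C6 breaks. C6-O4 rises to a double bond, C2-C3 rises to a double bond, and C9-C3 drops to a single bond. The six atoms H4, O4, C6, C2, C3 and C9 close a ring at the transition state.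

How did the forecaster reason toward a barrier? The forecaster reasoned that a hydrogen shift through such a six-membered array should be costly, because the carbon-carbon bond would have to stretch a good deal while the hydrogen changes its partner. It thought that the weakness of the bond shared by the two small rings should bring the cost down, but it mistook C2-C6 for that bond, which in fact joins C2 to the nitrogen and does not break. It expected the three-membered ring with an internal double bond to be a poor product, and it reasoned that this would keep the barrier up.

What did it expect of the geometry? The forecaster expected C2-C6 to be stretched beyond an ordinary single bond at the saddle point. It expected C9-H4 to be somewhat longer than a finished carbon-hydrogen bond. The forecaster reasoned that a carbon-carbon bond largely given up and a hydrogen shared between its two partners should place the transition state centrally.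

What does the saddle point look like in the calculation? Its geometry has C9-H4 at 1.52 Å and O4-H4 at 1.19 Å and C2-C6 at 2.07 Å at the transition state.

How far has each bond changed? Here by bond order is meant the Wiberg bond order in the IAO basis, by charge the IAO charge, at B3LYP-D3(BJ)/def2-SVP on the data set's geometries. For the hydrogen, the calculation gives a C9-H4 bond order of 0.33 at the transition state and an O4-H4 bond order of 0.49. On the carbon-carbon bond against the oxygen-hydrogen bond: the bond order of C2-C6 at the transition state, 0.29, is smaller than that of O4-H4, 0.49. In shares of the whole change, C9-H4 has made 35% of its change in bond order at the transition state, O4-H4 has made 42% of its change in bond order, and C2-C6 has made 71% of its change in bond order. At the transition state, C9-H4 is less advanced than C2-C6, and at the transition state, O4-H4 is less advanced than C2-C6. Over the set, on average the three forming and breaking bonds stand at 49% of their change in bond order at the transition state, and the calculation gives a synchronicity of 0.78 at the transition state.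

What of the three bonds that only shift their order? The calculation gives a C6-O4 bond order of 1.44 at the transition state, a C2-C3 bond order of 1.45 and a C9-C3 bond order of 1.42.

Where does the charge sit? The calculation puts 0.28 e on H4, between -0.41 e on O4 and -0.46 e on C9.

How high is the barrier? A word on the convention: barriers are counted from the reactant as the data set optimised it on its own; unless something else is named they are given in electronic energy, in the gas phase, at B3LYP-D3/TZVP. The energies are the RGD1 data set's own, at B3LYP-D3/TZVP; the set assigned the saddle point to this reaction with a trained classifier and reports no path followed from it at a DFT level; bond orders and charges are ours, at B3LYP-D3(BJ)/def2-SVP on the data set's geometries. The calculation gives a 44.0 kcal/mol barrier in electronic energy at B3LYP-D3/TZVP in the gas phase (above the reactant as the data set optimised it on its own). Between the two sides it gives a reaction energy of -4.9 kcal/mol in electronic energy at B3LYP-D3/TZVP in the gas phase (between the molecules of the two sides, each as the data set optimised it on its own). For the way back it gives a 48.9 kcal/mol reverse barrier in electronic energy at B3LYP-D3/TZVP in the gas phase (above the product as the data set optimised it on its own).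

What became of each guess? On the energy: the blind forecast of 33.0 kcal/mol for the barrier in electronic energy at B3LYP-D3/TZVP in the gas phase (above the reactant as the data set optimised it on its own) came out 11.0 kcal/mol too low. On the forming bond to hydrogen: the blind forecast of 1.45 Å for C9-H4 at the transition state came out 0.07 Å too short, which counts as a hit. On the breaking ring bond: the forecast of 2.05 Å for C2-C6 came out 0.02 Å too short, which counts as a hit. On the place of the saddle point between the two sides: the blind forecast that the transition state would be central holds: this is a central transition state.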